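Which bonds have to be made and broken in `C/[N+:3]([O-:1])=[CH:7]/c1ccc(Cl)cc1.CC(=O)[C:9]#[CH:6]>>CC(=O)[C:9]1=[CH:6][O:1][N:3](C)[C@@H:7]1c1ccc(Cl)cc1`, and what does the barrier of this step come to?

Two bonds have to be made, C7-C9 and O1-C6, and as drawn neither molecule has a bond that breaks outright. As drawn, from left to right, this step is a 1,3-dipolar cycloaddition of a nitrone to an alkyne.

Two further bonds change in the drawn structures. C7-N3 drops to a single bond, and C9-C6 drops to a double bond.

The nitrone is a short chain of three atoms, O1, N3 and C7, and it carries two formal charges. N3 is positive and O1, bonded to N3 by a single bond, is negative. N3 also bears a methyl group. C7, joined to N3 by the double bond, bears one hydrogen and a para-chlorophenyl ring.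

The alkyne is terminal, with a triple bond between C9 and C6. C6 is the end of the chain and bears one hydrogen. C9 bears an acetyl group, whose carbonyl is the same on both sides of the arrow. The chlorine on the ring and the methyl group on N3 are also drawn unchanged.

The two molecules are joined end to end. O1, the negative end of the nitrone, pairs with C6, the hydrogen-bearing end of the alkyne. C7, the carbon end of the nitrone, pairs with C9, the carbon that bears the acetyl group.

What is new in the product, `CC(=O)[C:9]1=[CH:6][O:1][N:3](C)[C@@H:7]1c1ccc(Cl)cc1`, is a five-membered ring of O1, N3, C7, C9 and C6 with no formal charges. C7 is now a stereocentre bearing its hydrogen and its aryl ring, and the ring double bond joins C9, with its acetyl group, to C6, with its hydrogen and O1.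

B3LYP-D3(BJ)/def2-SVP for energies, geometries and harmonic frequencies alike, ideal gases at 298.15 K and 1 atm each; in this class two molecules meet at the saddle point, and barriers count from the separated molecules. A Gibbs free energy of activation adds to the electronic barrier the changes in zero-point energy, thermal enthalpy and, times minus the temperature, entropy. In electronic energy 4.2 kcal/mol, in free energy 17.7 kcal/mol: this reaction's correction comes to +13.5 kcal/mol. The entropy term alone comes to +12.9 kcal/mol: at the saddle point two molecules move as one unit, and free motion has turned into vibration. In the 201 reactions counted for this class the median correction is +13.1 kcal/mol, four in five from +12.0 kcal/mol to +14.2 kcal/mol; here it lies inside that range. What to try on a further reaction of the class: add 13.1 kcal/mol, allow a margin of 1.1 kcal/mol; at least four cases in five stayed inside that. Here: 17.3 kcal/mol by the sum, 17.7 kcal/mol by the calculation: 0.4 kcal/mol apart, inside the margin.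

How often such an estimate holds was counted on some computed cases of the class; for further cases it may hold less often.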